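Which bonds change in the step `C[C:4]([CH3:8])=[CH:5][CH-:7][N+:6]#[C:1]c1ccccc1>>C[C:4](=[CH2:8])/[CH:5]=[CH:7]\[N:6]=[CH:1]\c1ccccc1`, between which atoms, and how high is its barrier?

The bond H8-C1 has to be made and the bond H8-C8 has to be broken. The step drawn here, read from left to right, is a [1,6] shift of hydrogen from a methyl group, cis to the dipole on the far carbon of the vinyl group, to the nitrile carbon of a C-vinyl nitrile ylide, giving a 2-azatriene.

In the reactant, C1 carries a phenyl group and is triply bonded to N6, which bears the formal positive charge. N6 is joined to C7, which bears the formal negative charge and one hydrogen. C7 is bonded to C5, and C5 is double-bonded to C4, which carries C8 and a second methyl group. H8 passes from C8 to C1, which leaves C8 as a methylene end and gives C1 a hydrogen beside its phenyl group. C8-C4 rises to a double bond, C4-C5 drops to a single bond, and C5-C7 rises to a double bond. The carbon-nitrogen triple bond at C1 is a double bond in the product, which carries no formal charges. As drawn, C4 and N6 stand cis across C5-C7, and C7 and the phenyl group stand trans across the carbon-nitrogen double bond.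

All barriers rest on electronic energies from B3LYP-D3(BJ)/def2-SVP; the zero of every barrier is the reactant at its lowest located minimum; a solvent model enters by single points alone, on the geometries optimised in the gas phase. The barrier of this step is 12.5 kcal/mol in the gas phase, 13.1 kcal/mol in a conductor-like polarizable continuum model of toluene, a shift of +0.6 kcal/mol with the change of medium. Taking the 166 counted steps of the class together, the shifts centre on a median of +0.6 kcal/mol, with eight of ten inside +0.4 kcal/mol to +0.8 kcal/mol; this step belongs to those counted and lies within that span. With a further step of the class in view, add 0.6 kcal/mol to the value in the gas phase, and the result estimates that step's barrier in the conductor-like model of toluene; the margin on that is 0.2 kcal/mol, the farthest that the span runs from its median; the margin is as wide as the shift scatters in the class and says nothing of a model's accuracy. Put to this step, the rule gives 12.5 kcal/mol plus 0.6 kcal/mol, or 13.1 kcal/mol: to the tenth the barrier computed in the conductor-like model of toluene; with nothing added the gap would be 0.6 kcal/mol.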